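`COC/[C:2](C)=[S+:5]/[O-:4].CC(=O)[C:7]#[CH:8]`

Start with the ring of five reacting atoms at the saddle point: C2, S5 and O4 from one partner, C7 and C8 from the other. Here is the reaction as drawn: `COC/[C:2](C)=[S+:5]/[O-:4].CC(=O)[C:7]#[CH:8]>>COC[C@:2]1(C)[S:5][O:4][CH:8]=[C:7]1C(C)=O`. What does each partner bring? The left-hand partner brings a chain of three atoms, with C2 doubly bonded to S5 and S5 singly bonded to O4. As drawn, S5 carries a formal positive charge and O4 a formal negative one. C2 also bears a methyl group and a methoxymethyl group. The right-hand partner brings a carbon-carbon triple bond, C7-C8. C7 bears an acetyl group, and C8 is the terminal carbon with its one hydrogen.

Now read the drawn product. Which new bonds do you find? There are two: C2-C7 forms at one end of the three-atom chain, and O4-C8 forms at the other. So the carbon with the acetyl group is joined to C2, and the terminal carbon is joined to O4. What becomes of the old bonds? C2-S5 drops to a single bond, and C7-C8 drops to a double bond. Sulfur and oxygen stay linked, and the product is drawn with neither formal charge. Walk round its ring and you meet C2, S5, O4, C8, C7 and then C2 again, with the acetyl group still on C7. C2 now bears four different groups: the methyl group, the methoxymethyl group, S5 and C7. The product is drawn with one configuration at that centre. All of this belongs to one step, with one saddle point.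

Each number in a solvent rests on single points at the gas-phase geometries, in electronic energy at B3LYP-D3(BJ)/def2-SVP, and is set against the gas phase; the barrier is counted from the complex of the two partners; up to 0.5 kcal/mol counts as about the same. The calculation gives a barrier of 15.0 kcal/mol in the gas phase for this step. Acetonitrile raises the barrier by 0.3 kcal/mol in the conductor-like model and lowers it by 0.1 kcal/mol in SMD: both count as about the same as in the gas phase. Toluene raises the barrier by 0.2 kcal/mol in the conductor-like model and leaves it unchanged to the tenth of a kcal/mol in SMD: both count as about the same as in the gas phase. Between the two solvents in the conductor-like model the barrier differs by 0.1 kcal/mol, which counts as about the same. As drawn, C8 keeps its hydrogen in the product. By charge is meant the IAO charge. The labelled atoms are C2, S5 and O4 of the one partner and C7 and C8 of the other; at them C2-C7 and O4-C8 form, C2-S5 drops to a single bond and C7-C8 drops to a double bond. Signs aside, the labelled atoms bear 0.49 e less charge at the transition state than at the reactant end of the path. Of every 100 steps computed alike whose labelled atoms bear over 0.10 e less charge, signs aside, at the transition state, acetonitrile in the conductor-like model lowers the barrier in 31, leaves it about the same in 37 and raises it in 32: this step is one of the 37 with about the same barrier; in SMD acetonitrile leaves this step's barrier about the same. Oxidised sulfur needs a larger basis than def2-SVP. On the same geometries the more reliable ωB97M-V/def2-TZVP gives this step a gas-phase barrier of 23.7 kcal/mol.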